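`COc1ccc([N:6]=[N+:1]=[N-:5])cc1.OC[C:4]#[CH:2]`

Start with what stays the same in both reactions. The azide `COc1ccc([N:6]=[N+:1]=[N-:5])cc1` is one partner each time, and its nitrogen chain runs N6, N1, N5, with N6 bound to the benzene ring that carries the methoxy group in the para position. The other partner is always a terminal alkyne, with C2 bearing the hydrogen and C4 bearing a substituent. Here is one of the two reactions as drawn: `COc1ccc([N:6]=[N+:1]=[N-:5])cc1.OC[C:4]#[CH:2]>>COc1ccc(-[n:6]2[n:1][n:5][c:4](CO)[cH:2]2)cc1`. You can read two new bonds off that drawing: N6-C2 forms, and N5-C4 forms. The product `COc1ccc(-n2cc(CO)nn2)cc1` carries a ring of five atoms.

What changes, then? One group, the one on C4. In the hydroxymethyl member the alkyne is `[CH:2]#[C:4]CO`, with a carbon attached to C4. In the methoxy member it is `[CH:2]#[C:4]OC`, with an oxygen attached to C4. The change therefore sits directly on an atom that gains a bond. You should now have two questions in mind. What does this swap do to the barrier? And what do the two new bonds look like at each transition state?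

Let us fix the energies: unless something else is named, an energy here is an electronic energy at ωB97M-V/def2-TZVP on geometries from B3LYP-D3(BJ)/def2-SVP in the gas phase and a barrier is counted from the separated molecules. Now the barrier. In the calculation, going from the methoxy member to the hydroxymethyl member lowers the barrier in electronic energy above the separated molecules at ωB97M-V/def2-TZVP//B3LYP-D3(BJ)/def2-SVP in the gas phase by 3.6 kcal/mol, from 21.9 kcal/mol to 18.3 kcal/mol.

Turn to the transition states, and note that the bond orders are of Wiberg's kind, in the IAO basis, at B3LYP-D3(BJ)/def2-SVP. The group stands on C4. The bond to ask about next is N5-C4. How long is it? N5-C4 at the transition state of the methoxy member, 2.26 Å, is longer than that bond at the transition state of the hydroxymethyl member, 2.19 Å. Now set each member's two new bonds beside each other. For the methoxy case, N5-C4 at the transition state of the methoxy member, 2.26 Å, is longer than N6-C2, 2.21 Å. For the hydroxymethyl case, N6-C2 at the transition state of the hydroxymethyl member, 2.19 Å, and N5-C4, 2.19 Å, are about the same.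

Does either new bond run in front of its partner? At the transition state of the methoxy member, N6-C2 and N5-C4 are about equally far along, and N5-C4 and N6-C2 are about equally far along at the transition state of the hydroxymethyl member. Compare the two members directly, and you find that the two members are about the same in the N6-C2 distance, the share of its change in bond order that N6-C2 has made and the share of its change in bond order that N5-C4 has made, all at the transition state. Where on the path does each saddle point sit? Here the transition state is early in both members.

Where does the step end? The reaction energy in electronic energy between the separate, relaxed molecules of the two sides at ωB97M-V/def2-TZVP//B3LYP-D3(BJ)/def2-SVP in the gas phase for the hydroxymethyl member, -74.4 kcal/mol, is higher than that for the methoxy member, -80.6 kcal/mol. For a second look at the barriers, the barrier in electronic energy above the separated molecules at B3LYP-D3(BJ)/def2-SVP in the gas phase for the methoxy member, 15.4 kcal/mol, is higher than that for the hydroxymethyl member, 11.8 kcal/mol.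

And the N5-C4 distance at the transition state: does it go along with the barrier in this pair?

In this pair the lower barrier in electronic energy above the separated molecules at ωB97M-V/def2-TZVP//B3LYP-D3(BJ)/def2-SVP in the gas phase goes with the shorter N5-C4 distance at the transition state.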